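Start at the reactant end, where none of the new bonds exists yet and each molecule stands as drawn: `CC(=O)[N-:9]/[N+:3](C)=[N:4]/C.C/[CH:5]=[CH:7]/OC(F)(F)F>>CC(=O)[N:9]1[N:3](C)[N:4](C)[C@@H:7](OC(F)(F)F)[C@@H:5]1C`. On the left is `C/[N:4]=[N+:3](\C)[N-:9]C(C)=O`, a chain of three nitrogens. N9 at one end carries the acetyl group and the formal negative charge. N3 in the middle carries a methyl group and the formal positive charge, and it is double-bonded to N4, which carries the other methyl group on the chain. The partner is `C/[CH:5]=[CH:7]/OC(F)(F)F`, an alkene with two different ends: C5 carries a methyl group, and C7 carries the trifluoromethoxy group through its oxygen.

The step drawn here, read from left to right, is a 1,3-dipolar cycloaddition of an azimine to an alkene.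

Reading the drawing, the two ends of the nitrogen chain go onto the two alkene carbons. N4-C7 forms and N9-C5 forms, and these are the two new bonds of the step. In the same step, C7-C5 drops to a single bond and N4-N3 drops to a single bond. The formal charges on N9 and N3 are gone on the right-hand side. The product as drawn holds a five-membered ring made of three nitrogens and two carbons. That ring carries the acetyl group, two methyl groups on nitrogen, a methyl group on carbon and the trifluoromethoxy group. The transition state is endo, with the methyl group on the alkene as the reference.

A synthetic chemist wants to know what it costs to get over the top and what comes back at the end. To put numbers on that, what follows is electronic energy at B3LYP-D3(BJ)/def2-SVP in the gas phase wherever nothing else is named, with each barrier counted from the complex of the two partners. For the bonds, the bond orders are of Wiberg's kind, in the IAO basis.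

The bonds to watch are N4-C7 and N9-C5. At 2% of the stretch of the path in which the bonds change the electronic energy at B3LYP-D3(BJ)/def2-SVP in the gas phase is 7.6 kcal/mol above the complex of the two partners, with N4-C7 at 2.58 Å (bond order 0.06), N9-C5 at 2.60 Å (0.06).

Where does the transition state lie? The transition state lies at 51% of the stretch of the path in which the bonds change.

How high is the barrier? The calculation gives a 16.8 kcal/mol barrier in electronic energy above the complex of the two partners at B3LYP-D3(BJ)/def2-SVP in the gas phase. Beside it stands a 22.6 kcal/mol barrier in electronic energy above the complex of the two partners at ωB97M-V/def2-TZVP//B3LYP-D3(BJ)/def2-SVP in the gas phase.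

How far have the two forming bonds come at the top? The two forming bonds have made 38% of their change in bond order at the transition state, on average: by that measure (under 40% early, over 60% late) it is early; where it lies on the way, in per cent of the stretch, is another measure. The path has a single stage.

Now turn again to N4-C7 and N9-C5. At 96% of the stretch of the path in which the bonds change the electronic energy at B3LYP-D3(BJ)/def2-SVP in the gas phase is 16.5 kcal/mol below the complex of the two partners, with N4-C7 at 1.51 Å (bond order 0.98), N9-C5 at 1.64 Å (0.87). The point at 96% of that stretch is not the path's end: its energy stands 14.4 kcal/mol above the minimum at the product end of the path. For the whole step, the calculation gives a reaction energy in electronic energy between the minima at the two ends of the path at B3LYP-D3(BJ)/def2-SVP in the gas phase that comes to -30.9 kcal/mol.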